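Looking at `C[N:8]1C[CH:7](O)C1>>C[NH+:8]1C[C-:7](O)C1`, what has to be made and broken, and what barrier comes with it?

Sorted by what happens to the bonds, this step stands with steps that start from one molecule, from two public data sets, recomputed alike, in which likewise a hydrogen-nitrogen bond forms and a carbon-hydrogen bond breaks. In the steps of one class the same bonds change and the same ones share an atom; the members have at most 9 non-hydrogen atoms.

C7-H7 breaks and N8-H7 forms, and the same hydrogen, H7, serves in both bonds. The reactant is an azetidine, a saturated ring of four atoms: one nitrogen and three carbons. Its ring nitrogen carries a methyl group, and the ring carbon opposite the nitrogen carries a hydroxyl group. In the labels, N8 is that nitrogen and C7 is that opposite carbon. N8 bears three carbons: the methyl carbon and the two ring methylene carbons. C7 bears the hydroxyl oxygen, H7 and the same two methylene carbons. N8 and C7 share no bond, and one methylene group stands between them on each side of the ring. The new N8-H7 bond gives N8 a fourth neighbour and a formal positive charge in the product. C7, now with three neighbours, has a formal negative charge there. The two formal charges stand on separate atoms, and the product has no net charge.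

Electronic energies in the gas phase, barriers from the minimum at the reactant end of the path; both levels on geometries from B3LYP-D3(BJ)/def2-SVP.

At B3LYP/def2-SVP this step's barrier is 81.2 kcal/mol, at B3LYP-D3(BJ)/def2-SVP 80.9 kcal/mol: a move by -0.3 kcal/mol. Eight of ten of the 223 steps of its class computed alike show a move between -0.6 kcal/mol and +0.2 kcal/mol, with a median of -0.2 kcal/mol: this step lies inside that span. A small median move, -0.2 kcal/mol: the allowance is what to mind; for a next step of this class computed alike, add the class's median to its barrier at B3LYP/def2-SVP and allow 0.4 kcal/mol either way for the barrier at B3LYP-D3(BJ)/def2-SVP: it held in eight of ten or more of these steps. This step's own barriers, 81.2 kcal/mol at B3LYP/def2-SVP and 80.9 kcal/mol at B3LYP-D3(BJ)/def2-SVP, differ by 0.3 kcal/mol; with the median added the sum reads 81.0 kcal/mol and misses by 0.1 kcal/mol: within the allowance. This step is itself among the 223 steps counted.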